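Start with the groups on the drawing: in `C[CH:2]=[O:9].C=[C:5]=[N:1]N>>C=[C:5]1[O:9][CH:2](C)[N:1]1N` the aldehyde carbon C2 bears a methyl group and a hydrogen, O9 bears nothing beyond its double bond to C2, N1 bears an amino group, and C5 bears a methylene end through a double bond. The steps of one class all share one pattern of changing bonds between the same elements; in this step a carbon-nitrogen bond forms, a carbon-oxygen bond forms, a carbon-nitrogen double bond becomes a single bond and a carbon-oxygen double bond becomes a single bond; the members are steps that start from two molecules, taken from a public data set and computed anew. The sorting looks at the changing bonds and at which of them share an atom, at nothing beyond in the molecules; the members hold up to 9 non-hydrogen atoms. The left-hand molecule is acetaldehyde, `C[CH:2]=[O:9]`. The right-hand one, `C=[C:5]=[N:1]N`, is a cumulated chain: C5 stands between two double bonds, one to its methylene carbon and one to N1. N1 has no hydrogen of its own, and its neighbours as drawn are C5 and the amino nitrogen. Neither molecule carries a formal charge. Each brings one pair of reacting atoms joined by a double bond: C2 and O9 in the aldehyde, N1 and C5 in the partner. Two bonds form in this step, C2-N1 and O9-C5. C2-O9 drops to a single bond, and N1-C5 drops to a single bond. At the saddle point the reacting atoms form a ring of four atoms. What is new in the product, `C=[C:5]1[O:9][CH:2](C)[N:1]1N`, is a ring with O9 and N1 in it: C2 now bears O9 and N1 beside its methyl group and hydrogen, and C5 bears O9 and N1 beside the methylene end. Counted from the separated molecules: electronic energies, gas phase, geometries from B3LYP-D3(BJ)/def2-SVP throughout. From B3LYP/def2-SVP to B3LYP-D3(BJ)/def2-SVP this step's barrier goes from 38.6 kcal/mol to 34.0 kcal/mol: by -4.6 kcal/mol. For that change the class's median is -4.7 kcal/mol over 88 steps computed alike; eight of ten lie between -5.9 kcal/mol and -3.9 kcal/mol; this step lies inside that span. What carries over to a next step computed alike is the barrier at B3LYP/def2-SVP plus the class's median, with an allowance of 1.2 kcal/mol, as an estimate of the barrier at B3LYP-D3(BJ)/def2-SVP: it held in eight of ten or more of these steps. 4.6 kcal/mol is this step's miss with nothing added, 0.1 kcal/mol its miss with the median added (38.6 kcal/mol gives 33.9 kcal/mol, against 34.0 kcal/mol at B3LYP-D3(BJ)/def2-SVP); the second is within the allowance. This step is one of the 88 steps counted.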